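Let us write the step on the board: `CC[C:5]#[N+:6][CH2-:3].C/[CH:7]=[CH:4]\OC(F)(F)F>>CC[C:5]1=[N:6][CH2:3][C@H:7](C)[C@@H:4]1OC(F)(F)F`. On the left, C5 carries an ethyl group and is triply bonded to N6. N6 bears the formal positive charge and also carries C3, a methylene end with the formal negative charge. On the partner, C4 and C7 share a double bond. C7 carries a methyl group, C4 carries the oxygen of a trifluoromethoxy group, and the two substituents stand cis. On the right we count a five-membered ring. Two bonds form, C5-C4 and C3-C7, while C4-C7 drops to a single bond and C5-N6 drops to a double bond.

As drawn, from left to right, this step is a 1,3-dipolar cycloaddition of a nitrile ylide to an alkene.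

How high should the climb be, and how far down should the product lie? The forecaster reasoned that the ylide would be among the most reactive and least stabilised dipoles. It reasoned that the trifluoromethoxy oxygen would donate less than an ordinary alkoxy oxygen. The forecaster thought that the cis substituents and the ethyl group would add some cost at the transition structure. The forecaster concluded that the step should stay easy. The forecaster argued that two strong new bonds would replace two weak pi interactions. It expected relief from the charge separation of the ylide as well. The forecaster judged that the step should run downhill.

Now we need numbers. The setting, unless another is named: electronic energy, ωB97M-V/def2-TZVP//B3LYP-D3(BJ)/def2-SVP, the gas phase, with a barrier measured from the separated molecules. The saddle point stands at a barrier of 7.6 kcal/mol in electronic energy above the separated molecules at ωB97M-V/def2-TZVP//B3LYP-D3(BJ)/def2-SVP in the gas phase. The blind forecast of 9.0 kcal/mol for the barrier in electronic energy above the separated molecules at ωB97M-V/def2-TZVP//B3LYP-D3(BJ)/def2-SVP in the gas phase lies 1.4 kcal/mol over the calculated value and counts as a hit.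

Now we walk along the kinds of energy, rung by rung. The next rung of our ladder holds a barrier of 8.5 kcal/mol in electronic energy with zero-point energy above the separated molecules at ωB97M-V/def2-TZVP//B3LYP-D3(BJ)/def2-SVP in the gas phase. One rung on we find a barrier of 8.1 kcal/mol in enthalpy above the separated molecules at ωB97M-V/def2-TZVP//B3LYP-D3(BJ)/def2-SVP in the gas phase. The ladder then reaches a barrier of 21.0 kcal/mol in free energy (harmonic, 1 atm) above the separated molecules at ωB97M-V/def2-TZVP//B3LYP-D3(BJ)/def2-SVP in the gas phase. The next line on the board carries a barrier of 21.9 kcal/mol in free energy (low modes after Grimme, 1 atm) above the separated molecules at ωB97M-V/def2-TZVP//B3LYP-D3(BJ)/def2-SVP in the gas phase. The standard state is the reference at which every species is taken to be present when a free energy is quoted: a fixed pressure for a gas and a fixed molar concentration for a dissolved species. We now change the reference and write a barrier of 19.1 kcal/mol in free energy (harmonic, 1 M) above the separated molecules at ωB97M-V/def2-TZVP//B3LYP-D3(BJ)/def2-SVP in the gas phase. Our final barrier is a barrier of 20.0 kcal/mol in free energy (low modes after Grimme, 1 M) above the separated molecules at ωB97M-V/def2-TZVP//B3LYP-D3(BJ)/def2-SVP in the gas phase.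

Now we go on to where the step leads. The path closes on a -73.1 kcal/mol reaction energy in electronic energy between the minima at the two ends of the path at ωB97M-V/def2-TZVP//B3LYP-D3(BJ)/def2-SVP in the gas phase. The same two minima also give a -64.7 kcal/mol reaction energy in electronic energy between the minima at the two ends of the path at B3LYP-D3(BJ)/def2-SVP in the gas phase. The final entry is a -77.8 kcal/mol reaction energy in electronic energy between the separate, relaxed molecules of the two sides at ωB97M-V/def2-TZVP//B3LYP-D3(BJ)/def2-SVP in the gas phase. The blind forecast of -63.0 kcal/mol for the reaction energy in electronic energy between the separate, relaxed molecules of the two sides at ωB97M-V/def2-TZVP//B3LYP-D3(BJ)/def2-SVP in the gas phase lies 14.8 kcal/mol over the calculated value.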